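On seeing `CC[C@@:6]1(CC(=O)OC)[CH2:1][C:7](=O)[O:5]1>>CC[C:6](CC(=O)OC)=[CH2:1].O=[C:7]=[O:5]`, the forecaster thought that a four-membered ring would come apart into carbon dioxide and an alkene. As drawn, from left to right, this step is a loss of carbon dioxide from a beta-lactone ([2+2] cycloreversion to an alkene).

What can be read off the drawing before anything else? The ring holds C6, C1, C7 and O5. C6 carries an ethyl group and a methylene that leads on to the ester group, C1 is the ring methylene, and C7 is the carbonyl carbon of the lactone. As drawn, C1-C7 and C6-O5 break, C1-C6 rises to a double bond, and O5-C7 rises to a double bond. What must then be estimated from the structures alone? Three things: how long the two breaking bonds are at the saddle point, where that saddle point lies on the path, and how high the barrier stands.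

The forecaster reasoned that C6-O5 would be the weaker bond because C6 would take on cationic character as a tertiary centre. It reasoned that C1-C7 would stay shorter at the transition state while C6-O5 would already be well stretched. The forecaster judged that the formation of very stable carbon dioxide would leave the transition state central, with the ring only partly dismantled. The ester group was thought to be remote, with a mild inductive effect on C6. The barrier should then rest on the intrinsic cost of opening the ring, and the substitution at C6 should lower it somewhat.

Each of these claims needs a number behind it, and a stretch needs a starting length. In the computed structure the ring has C1-C7 measuring 1.52 Å at the reactant end of the path and C6-O5 measuring 1.48 Å.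

What happens to these two bonds at the top of the path? The carbon-carbon bond comes first here, and the optimised geometry has C1-C7 measuring 1.75 Å at the transition state; the forecast of 1.90 Å for C1-C7 came out 0.15 Å too long, which counts as a hit. On the carbon-oxygen side the same geometry has C6-O5 measuring 2.22 Å; the forecast of 2.05 Å for C6-O5 came out 0.17 Å too short.

Do lengths tell the whole story? A second measure is needed, one that asks how much of each bond remains. By bond order is meant the Wiberg bond order in the IAO basis, by charge the IAO charge, at B3LYP-D3(BJ)/def2-SVP. For the two breaking bonds the calculation arrives at a C1-C7 bond order of 0.60 at the transition state and a C6-O5 bond order of 0.16.

And the two bonds on their way to double-bond character, C1-C6 and O5-C7? Here the computed values are a C1-C6 bond order of 1.24 alongside an O5-C7 bond order of 1.46.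

Those are snapshots of one point, so how far has each breaking bond travelled? C1-C7 has covered 37% of the way to its product bond order, and C6-O5 has covered 82% of the way to its product bond order. On average the two breaking bonds stand at 59% of their change in bond order. The two changes are also scored against each other, which yields a synchronicity of 0.62 at the transition state.

Where on the path does that put the saddle point? The blind forecast that the transition state would be central holds: the saddle point is central. Is there any intermediate stop, and in what sequence do the bonds move? Along the path the bonds change in one stage, and along the path C1-C7 lags behind C6-O5.

What of the oxygen that parts from C6? Its computed charge is -0.38 e on O5 at the reactant end of the path, and then -0.55 e on O5 at the transition state.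

That leaves the energy, and an energy means nothing until its terms are named. Barriers are counted from the reactant at its lowest located minimum; unless something else is named they are given in electronic energy, in the gas phase, at ωB97M-V/def2-TZVP//B3LYP-D3(BJ)/def2-SVP. The balance between the two ends of the step is a -4.1 kcal/mol reaction energy in electronic energy between the separate, relaxed molecules of the two sides at ωB97M-V/def2-TZVP//B3LYP-D3(BJ)/def2-SVP in the gas phase.

How much must be paid to reach the top? The ring opening demands a barrier in electronic energy above the reactant at its lowest located minimum at ωB97M-V/def2-TZVP//B3LYP-D3(BJ)/def2-SVP in the gas phase that comes to 40.7 kcal/mol. The blind forecast of 42.0 kcal/mol for the barrier in electronic energy above the reactant at its lowest located minimum at ωB97M-V/def2-TZVP//B3LYP-D3(BJ)/def2-SVP in the gas phase came out 1.3 kcal/mol too high, which counts as a hit.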